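`Cl[C:1]#[N+:7][O-:9].CC[C:3](C)=[S:2]>>CC[C@@:3]1(C)[O:9][N:7]=[C:1](Cl)[S:2]1`

`[CH:1]#[N+:7][O-:9].CC[C:3](C)=[S:2]>>CC[C@@:3]1(C)[O:9][N:7]=[CH:1][S:2]1`

Taken from left to right as drawn, the one reaction is a 1,3-dipolar cycloaddition of a nitrile oxide to a thiocarbonyl group and so is the other.

The chloro member has a chlorine atom on C1 where the hydrogen member has a hydrogen atom. On the left-hand side of each reaction stand two molecules: the nitrile oxide, with C1, N7 and O9 in a row, and the thiocarbonyl compound, with an ethyl and a methyl group on C3 and S2 doubly bonded to it. On the right-hand side stands one molecule, with a five-membered ring of C1, S2, C3, O9 and N7. In both members the right-hand side has two bonds that the left-hand side lacks: C1-S2 and O9-C3. S2-C3 drops to a single bond. C1-N7 is drawn triple on the left and double on the right, and the formal charges on N7 and O9 are gone. The changed group sits directly on C1, an atom whose bonds change, on each side; on the right, C1 is the ring carbon between N7 and S2.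

The structures of reactants and products were optimised once, in the gas phase, and both media use them; two reaction energies within 1.0 kcal/mol of each other are too close to call; otherwise the more negative one is named as the lower; the four reaction energies are electronic energies, computed at B3LYP-D3(BJ)/def2-SVP; either member's reaction energy is a difference between the separate, relaxed molecules of the two sides: right-hand side less left-hand side.

The chloro member's reaction energy in the gas phase amounts to -50.5 kcal/mol, the hydrogen member's to -42.2 kcal/mol: a difference of 8.3 kcal/mol, and the chloro member lies lower.

In a conductor-like polarizable continuum model of toluene, -49.4 kcal/mol is computed as the reaction energy of the chloro member, -41.0 kcal/mol as that of the hydrogen member, so that the chloro member lies 8.4 kcal/mol lower.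

Run the hydrogen member's reaction forwards and the chloro member's backwards, on paper: the energy of that exchange is the hydrogen member's reaction energy less the chloro member's.

From the gas phase to the conductor-like model of toluene, +1.1 kcal/mol is the shift of the chloro member's reaction energy and +1.2 kcal/mol that of the hydrogen member's; the difference was +8.3 kcal/mol and becomes +8.4 kcal/mol: a change of 0.1 kcal/mol.

From 59 reactions of this class 83 pairs were formed and counted: 0.1 kcal/mol is the median size of a difference's change, 1.0 kcal/mol that of a reaction energy's shift; in eight pairs out of ten the change is 0.5 kcal/mol or less; of 55 pairs with a lower member in the gas phase, that member is still the lower in the conductor-like model of toluene in 53, the other one in none, and the call is too close in 2; this pair is part of that count.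

On a further pair from this class, the difference in the conductor-like model of toluene can be put equal to the one in the gas phase, a rule that is off by 0.5 kcal/mol or less eight times out of ten; in 53 of the 55 ranked pairs the lower member stays the same; for a single reaction energy the median shift is 1.0 kcal/mol, two times the difference's 0.1 kcal/mol or more; the counts compare one setting with the other and give no verdict on the continuum model.

Held against that rule, this pair's difference changes by 0.1 kcal/mol, within the rule's 0.5 kcal/mol; in the gas phase as in the conductor-like model of toluene, the lower reaction energy belongs to the chloro member.

How often such an estimate holds was counted on some computed cases of the class; for further cases it may hold less often.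

With the geometries unchanged, a better level, ωB97M-V/def2-TZVP, gives gas-phase reaction energies of -58.0 kcal/mol for the chloro member and -48.3 kcal/mol for the hydrogen member.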